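Two bonds have to form in `[CH:2]#[N+:7][CH2-:5].c1cc(C[C:3]#[CH:4])co1>>c1cc(C[C:3]2=[CH:4][CH:2]=[N:7][CH2:5]2)co1`: C2-C4 and C5-C3. I read the ends of each partner now. On the left, C2 carries a triple bond to N7, N7 has the formal positive charge and C5 has the formal negative charge. On the right, C3 and C4 are the two ends of a triple bond, and C3 holds the methylene link to the furan ring. In the product, C3 and C4 share a double bond, and so do C2 and N7. The product has a new five-membered ring.

The step drawn here, read from left to right, is a 1,3-dipolar cycloaddition of a nitrile ylide to an alkyne.

I have three questions. How high is the saddle point above the two separated molecules? What number do I call the barrier once I leave bare electronic energy? How far does each kind of energy move it?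

I fix my ground now: what follows is electronic energy at ωB97M-V/def2-TZVP on geometries from B3LYP-D3(BJ)/def2-SVP in the gas phase, with each barrier counted from the separated molecules, wherever nothing else is named. The bare climb comes out as a 9.8 kcal/mol barrier in electronic energy above the separated molecules at ωB97M-V/def2-TZVP//B3LYP-D3(BJ)/def2-SVP in the gas phase.

I take zero-point energy next. The calculation gives a 10.9 kcal/mol barrier in electronic energy with zero-point energy above the separated molecules at ωB97M-V/def2-TZVP//B3LYP-D3(BJ)/def2-SVP in the gas phase.

Enthalpy is my next stop. Here I write down a 10.5 kcal/mol barrier in enthalpy above the separated molecules at ωB97M-V/def2-TZVP//B3LYP-D3(BJ)/def2-SVP in the gas phase. I check the same switch at the geometry level too. At B3LYP-D3(BJ)/def2-SVP in the gas phase, enthalpy in place of electronic energy moves the barrier, counted from the separated molecules, by 0.7 kcal/mol: the two values count as about the same.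

Now I move on to free energy. My entry is a 22.0 kcal/mol barrier in free energy (harmonic, 1 atm) above the separated molecules at ωB97M-V/def2-TZVP//B3LYP-D3(BJ)/def2-SVP in the gas phase. At the geometry level, the switch looks like this: at B3LYP-D3(BJ)/def2-SVP in the gas phase, free energy (harmonic, 1 atm) in place of electronic energy raises the barrier, counted from the separated molecules, by 12.2 kcal/mol.

I change the treatment of low modes and keep the pressure. That step brings me to a 22.7 kcal/mol barrier in free energy (low modes after Grimme, 1 atm) above the separated molecules at ωB97M-V/def2-TZVP//B3LYP-D3(BJ)/def2-SVP in the gas phase.

One more choice remains. The standard state fixes the reference amount of each species at which a free energy is quoted, as a pressure for a gas and as a concentration for a dissolved species.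

I go back to the harmonic treatment and change the standard state alone. My entry becomes a 20.1 kcal/mol barrier in free energy (harmonic, 1 M) above the separated molecules at ωB97M-V/def2-TZVP//B3LYP-D3(BJ)/def2-SVP in the gas phase.

I bring the low-mode treatment back in on that same standard state. The calculation now returns a 20.8 kcal/mol barrier in free energy (low modes after Grimme, 1 M) above the separated molecules at ωB97M-V/def2-TZVP//B3LYP-D3(BJ)/def2-SVP in the gas phase. I check that switch at the geometry level as well: at B3LYP-D3(BJ)/def2-SVP in the gas phase, free energy (low modes after Grimme, 1 M) in place of electronic energy raises the barrier, counted from the separated molecules, by 11.0 kcal/mol.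

I turn to where the step leads.

I note a reaction energy that comes to -89.8 kcal/mol in electronic energy between the minima at the two ends of the path at B3LYP-D3(BJ)/def2-SVP in the gas phase.

The path ends with a reaction energy that comes to -93.1 kcal/mol in electronic energy between the minima at the two ends of the path at ωB97M-V/def2-TZVP//B3LYP-D3(BJ)/def2-SVP in the gas phase.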